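How high is the barrier of the step below, what is its reaction energy, and how far do these numbers differ from level to level?

In `O=C1CC[N+:9](=[CH2:4])[N-:5]1.FC(F)(F)C[C:6]#[CH:7]>>O=C1CC[N:9]2[CH2:4][C:6](CC(F)(F)F)=[CH:7][N:5]12`, the left-hand ring has five members: a carbonyl carbon, two methylene carbons and the two bonded nitrogens. N5 carries the negative charge and is bonded to the carbonyl carbon. N9 carries the positive charge and has a double bond to the methylene end C4, which stands outside the ring. The other reactant is an alkyne with a terminal hydrogen on C7. Its second alkyne carbon, C6, bears a methylene group, and that group carries the trifluoromethyl group.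

The step drawn here, read from left to right, is a 1,3-dipolar cycloaddition of an azomethine imine to an alkyne.

Two bonds form, C4-C6 and N5-C7. C4-N9 drops to a single bond. C6-C7 is drawn triple on the left and double on the right. In the product, C6 keeps its side chain and is bonded to C4, while C7 keeps its hydrogen and is bonded to N5. The product holds two five-membered rings that share the nitrogen-nitrogen bond.

The saddle point and the minima on both sides were optimised at B3LYP-D3(BJ)/def2-SVP in the gas phase, and each other level named here is a single point on those structures. Two questions come first: how high is the saddle point, and what does the step as a whole come to?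

What follows is electronic energy at B3LYP-D3(BJ)/def2-SVP in the gas phase, with each barrier counted from the separated molecules, wherever nothing else is named. The calculation gives this step a 4.4 kcal/mol barrier at B3LYP-D3(BJ)/def2-SVP in the gas phase, in electronic energy, above the separated molecules. For the step as a whole it gives a -62.9 kcal/mol reaction energy at B3LYP-D3(BJ)/def2-SVP in the gas phase, in electronic energy, between the separate, relaxed molecules of the two sides.

What do these two numbers become when the basis set alone is changed, at B3LYP-D3(BJ)/def2-TZVP? This single point yields a 9.7 kcal/mol barrier at B3LYP-D3(BJ)/def2-TZVP//B3LYP-D3(BJ)/def2-SVP in the gas phase, in electronic energy, above the separated molecules. Across the whole step there is a -53.0 kcal/mol reaction energy at B3LYP-D3(BJ)/def2-TZVP//B3LYP-D3(BJ)/def2-SVP in the gas phase, in electronic energy, between the separate, relaxed molecules of the two sides. Going from B3LYP-D3(BJ)/def2-SVP to B3LYP-D3(BJ)/def2-TZVP//B3LYP-D3(BJ)/def2-SVP, in electronic energy in the gas phase, raises the barrier, counted from the separated molecules, by 5.3 kcal/mol.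

What happens when that basis set stays and the functional is changed, at PBE0-D3(BJ)/def2-TZVP? Here the step has a 7.5 kcal/mol barrier at PBE0-D3(BJ)/def2-TZVP//B3LYP-D3(BJ)/def2-SVP in the gas phase, in electronic energy, above the separated molecules. From reactants to product the calculation has a -63.6 kcal/mol reaction energy at PBE0-D3(BJ)/def2-TZVP//B3LYP-D3(BJ)/def2-SVP in the gas phase, in electronic energy, between the separate, relaxed molecules of the two sides. Going from B3LYP-D3(BJ)/def2-SVP to PBE0-D3(BJ)/def2-TZVP//B3LYP-D3(BJ)/def2-SVP, in electronic energy in the gas phase, raises the barrier, counted from the separated molecules, by 3.1 kcal/mol.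

What happens when functional and basis set are both changed, at M06-2X/6-311+G(d,p)? The saddle point comes out with a 7.9 kcal/mol barrier at M06-2X/6-311+G(d,p)//B3LYP-D3(BJ)/def2-SVP in the gas phase, in electronic energy, above the separated molecules. The overall step has a -58.9 kcal/mol reaction energy at M06-2X/6-311+G(d,p)//B3LYP-D3(BJ)/def2-SVP in the gas phase, in electronic energy, between the separate, relaxed molecules of the two sides. Going from B3LYP-D3(BJ)/def2-SVP to M06-2X/6-311+G(d,p)//B3LYP-D3(BJ)/def2-SVP, in electronic energy in the gas phase, raises the barrier, counted from the separated molecules, by 3.5 kcal/mol.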